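As drawn, `CC(C)/[CH:6]=[S+:8]/[O-:3].O=C[CH:1]=[CH2:2]>>CC(C)[C@H:6]1[S:8][O:3][C@H:1](C=O)[CH2:2]1` carries an isopropyl group and a hydrogen on C6 and a formyl group and a hydrogen on C1, while C2 is an unsubstituted methylene end. As drawn, from left to right, this step is a 1,3-dipolar cycloaddition of a sulfine (a thiocarbonyl oxide) to an alkene. In the sulfine, C6 is drawn with a double bond to S8. S8 bears a formal positive charge and has a single bond to O3, which bears a formal negative charge. The chain of C6, S8 and O3 is the three-atom reacting unit of this molecule, with C6 and O3 as its two ends. The alkene is propenal, in which a double bond joins C1 and C2 and the formyl carbon is attached to C1. Its carbon-oxygen double bond stands outside the reacting atoms and is drawn unchanged in the product, as is the isopropyl group. Two bonds form between the partners: C6-C2 joins the sulfine carbon to the methylene end, and O3-C1 joins the sulfine oxygen to the formyl-bearing carbon. C6-S8 drops to a single bond, and C2-C1 drops to a single bond. S8-O3 is drawn as a single bond on both sides of the arrow. The transition state is exo, with the formyl carbonyl group s-cis to the C1-C2 double bond, and there the reacting atoms form a ring of five atoms. New in the product is a saturated five-membered ring that holds S8 and O3 as neighbours and carries no formal charges. C6 now bears the isopropyl group and C1 the formyl group, each as a stereocentre, with the methylene C2 linking them. Geometries from B3LYP-D3(BJ)/def2-SVP; on them electronic energies in the gas phase, barriers from the separated molecules. Between B3LYP-D3(BJ)/def2-SVP and B3LYP-D3(BJ)/def2-TZVP this step's barrier moves by +9.4 kcal/mol: from 4.6 kcal/mol to 14.0 kcal/mol. Of its class 435 steps are computed alike: for them that move has a median of +9.3 kcal/mol, and eight of ten lie between +7.8 kcal/mol and +11.0 kcal/mol: this step lies inside that span. In eight of ten or more of these steps the class's median, added to the barrier at B3LYP-D3(BJ)/def2-SVP, gave the barrier at B3LYP-D3(BJ)/def2-TZVP to within 1.7 kcal/mol: on a next step of the class computed alike allow for that much. For this step the sum is 13.9 kcal/mol and the barrier at B3LYP-D3(BJ)/def2-TZVP 14.0 kcal/mol: 0.1 kcal/mol apart, within the allowance; taken as it is, the barrier at B3LYP-D3(BJ)/def2-SVP misses that at B3LYP-D3(BJ)/def2-TZVP by 9.4 kcal/mol; this step is itself among the 435 steps counted.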